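Notes to myself on one step, as drawn: `O=c1o[cH:9][c:4](C(F)(F)F)[cH:1][cH:6]1.CS[C:7]#[CH:3]>>CS[C:7]1=[CH:3][C@@H:9]2OC(=O)[C@H:6]1[CH:1]=[C:4]2C(F)(F)F`.

At first sight the forecaster reasoned that the pyrone ring would be poor in electrons. It thought the carbonyl of the ester group would withdraw from C6 through conjugation. It also thought the trifluoromethyl group on C4 would withdraw inductively, which should make the neighbouring C9 especially electrophilic.

As drawn, from left to right, this step is a Diels-Alder reaction of a 2-pyrone with an alkyne. Partner A is `O=c1[cH:6][cH:1][c:4](C(F)(F)F)[cH:9]o1`, which bears C1, C4, C6 and C9, and partner B is `[CH:3]#[C:7]SC`, which bears C3 and C7. Reading the labels: C6 is bonded to the carbonyl carbon, C9 is bonded to the ring oxygen, C4 carries the trifluoromethyl group, and C1 lies between C4 and C6. In the other molecule C7 carries the methylthio group and C3 is the terminal carbon with its hydrogen. Two bonds form, C6-C7 and C9-C3, and the ester group ends up as a bridge between C6 and C9. The product is drawn with one double bond between C1 and C4 and another between C7 and C3.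

The forecaster reasoned that the sulfur lone pair would push density onto C3. That should make C3 the nucleophilic end and should leave C7 to carry the developing positive character. The forecaster concluded that C3 should attack C9 first. At the saddle point C9-C3 would be advanced, and C6-C7 would still be long. It guessed a length for each of the two.

For the barrier, two influences would compete. An alkyne should be a poorer partner than an alkene, and the pyrone should have to give up some stabilisation, which would push the barrier up. The match between the methylthio group and the trifluoromethyl and ester groups should pull it down. The forecaster concluded with one figure, counted from the separated molecules. The forecaster judged that the transition state would be central overall, since one bond would be advanced while the other would lag and the ring would have only begun to lose its planarity.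

Now the calculation, starting with the geometry. Start with the bond at C9, which the optimised path gives as C9-C3 measuring 1.52 Å at the product end of the path and C9-C3 measuring 1.86 Å at the transition state. The forecast of 2.05 Å for C9-C3 is 0.19 Å longer than the calculated value. The bond at C6 comes out as C6-C7 measuring 1.53 Å at the product end of the path and C6-C7 measuring 3.13 Å at the transition state. The forecast of 2.60 Å for C6-C7 is 0.53 Å shorter than the calculated value.

Now the bonding in the same structure, where bond orders are Wiberg bond orders in the IAO basis and charges are IAO charges, at B3LYP-D3(BJ)/def2-SVP. The two new bonds stand at a bond order of 0.53 for C9-C3 at the transition state and a bond order of 0.10 for C6-C7. Around the ring the computed structure has a bond order of 1.34 for C1-C4, a bond order of 1.54 for C6-C1 and a bond order of 1.22 for C4-C9. The link between the alkyne carbons has a bond order of 2.23 for C7-C3. How far have the new bonds come? C9-C3 has covered 53% of the way to its product bond order, and C6-C7 has covered 11% of the way to its product bond order. The two forming bonds have made 32% of their change in bond order on average, with a synchronicity of 0.34 at the transition state. The blind forecast that the transition state would be central does not hold: the saddle point is early. The path has a single stage, and along the path C9-C3 changes before C6-C7.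

Next the frontier orbitals of the separate molecules. Partner B offers the HOMO of partner B at -6.2 eV at B3LYP-D3(BJ)/def2-SVP, and partner A offers the LUMO of partner A at -2.4 eV at B3LYP-D3(BJ)/def2-SVP. The gap from the HOMO of partner A to the LUMO of partner B at B3LYP-D3(BJ)/def2-SVP, 7.2 eV, is larger than the gap from the HOMO of partner B to the LUMO of partner A at B3LYP-D3(BJ)/def2-SVP, 3.8 eV. At the saddle point the electrons have moved accordingly: partner B has given up 0.18 e of charge at the transition state, and partner A has taken up 0.18 e of charge at the transition state.

Energies come last in these notes. Energies are given in electronic energy at ωB97M-V/def2-TZVP//B3LYP-D3(BJ)/def2-SVP in the gas phase, unless something else is named, and a barrier is counted from the separated molecules. Splitting the saddle point into its two partners, the electronic distortion energy of partner B at B3LYP-D3(BJ)/def2-SVP in the gas phase, 9.0 kcal/mol, is smaller than that of partner A, 18.0 kcal/mol. The 18.0 kcal/mol of electronic energy to distort partner A, the 9.0 kcal/mol of electronic energy to distort partner B and the electronic interaction energy of -13.0 kcal/mol between them add up to the barrier of 14.0 kcal/mol in electronic energy above the separated molecules at B3LYP-D3(BJ)/def2-SVP in the gas phase. The step as a whole comes with a reaction energy in electronic energy between the separate, relaxed molecules of the two sides at ωB97M-V/def2-TZVP//B3LYP-D3(BJ)/def2-SVP in the gas phase that comes to -43.3 kcal/mol. For the climb itself, the calculation gives a barrier of 22.1 kcal/mol in electronic energy above the separated molecules at ωB97M-V/def2-TZVP//B3LYP-D3(BJ)/def2-SVP in the gas phase. The blind forecast of 20.0 kcal/mol for the barrier in electronic energy above the separated molecules at ωB97M-V/def2-TZVP//B3LYP-D3(BJ)/def2-SVP in the gas phase lies 2.1 kcal/mol under the calculated value.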